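In `C[C:3]1=[CH:7][C:9](=O)[C@@H:4]1c1ccncc1>>C/[C:3]([CH:7]=[C:9]=O)=[CH:4]/c1ccncc1` the bond that has to be broken is C9-C4. C3-C4 rises to a double bond. C9-C7 rises to a double bond. C7-C3 drops to a single bond. As drawn, from left to right, this step is an electrocyclic ring opening of a cyclobutenone to a vinylketene. The starting material is a four-membered carbocycle made up of C3, C7, C9 and C4. C3 carries a methyl group and is tied to C7 by the ring's double bond, and C7 bears one hydrogen. C9 is the ring carbonyl carbon, with its oxygen outside the ring. C4 is the one saturated ring carbon and a stereocentre, bonded to C3 and C9, and it bears one hydrogen and a pyridine ring attached through the carbon opposite the nitrogen. The product is an open chain. Its new end is the ketene unit, in which C9 bears two double bonds, one to C7 and one to oxygen. C4 is now an alkene carbon, with its hydrogen and pyridine ring on the new double bond to C3. Gas phase, electronic energies, barriers from the minimum at the reactant end of the path; the geometries come from B3LYP-D3(BJ)/def2-SVP. At M06-2X/def2-TZVP this step's barrier is 27.2 kcal/mol, at ωB97M-V/def2-TZVP 28.3 kcal/mol: a move by +1.1 kcal/mol. Over 127 steps of the class, computed alike, that change has a median of +1.0 kcal/mol; its middle eight tenths run from +0.6 kcal/mol to +1.5 kcal/mol: this step lies inside that span. The ωB97M-V/def2-TZVP barrier of a next step computed alike is estimated from its M06-2X/def2-TZVP barrier by adding the class's median, and 0.5 kcal/mol is the allowance: of the steps counted, eight of ten or more bear that out. If nothing is added, this step's barrier at M06-2X/def2-TZVP is 1.1 kcal/mol off the one at ωB97M-V/def2-TZVP; with the median added the sum reads 28.2 kcal/mol and misses by 0.1 kcal/mol: within the allowance. This step belongs to the 127 steps counted.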